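Look at what sits on the reacting atoms in the drawing: `FC(F)(F)[C:5]#[N+:8][N-:3]c1ccccc1.FC(F)(F)[C:6]#[N:1]>>FC(F)(F)[c:5]1[n:8][n:3](-c2ccccc2)[c:6](C(F)(F)F)[n:1]1`. In the molecule on the left, C5 carries a trifluoromethyl group and is triply bonded to N8, which bears a formal positive charge. N8 is joined to N3, which bears a formal negative charge and carries a phenyl ring. In the molecule beside it, C6 also carries a trifluoromethyl group and is triply bonded to N1, and N1 bears no other group. The step drawn here, read from left to right, is a 1,3-dipolar cycloaddition of a nitrile imine to a cyano group. Partner A is `FC(F)(F)[C:5]#[N+:8][N-:3]c1ccccc1`, which bears N3, C5 and N8, and partner B is `[N:1]#[C:6]C(F)(F)F`, which bears N1 and C6.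

What has to happen? Two bonds form, C5-N1 and N3-C6, and the product is a five-membered ring of C5, N8, N3, C6 and N1, with the phenyl ring still on N3. The links N8-N3, C5-N8 and N1-C6 all stay in that ring. So you have some open questions. How long are the new bonds at the transition state? Does one of them come further than the other? Which partner gives electrons, and what does it cost to bend each one into shape?

Take the transition state, where the reacting atoms form a ring of five atoms. Its optimised structure has C5-N1 at 2.16 Å and N3-C6 at 2.30 Å at the transition state. How far has each new bond come? You need the yardstick here: charges are IAO charges and bond orders are Wiberg bond orders in the IAO basis, at B3LYP-D3(BJ)/def2-SVP. On that measure, C5-N1 has covered 18% of the way to its product bond order at the transition state, and N3-C6 has covered 15% of the way to its product bond order. At the transition state, C5-N1 and N3-C6 are about equally far along. And the three links that stay in the ring? There you find a bond order of 2.66 for N1-C6 at the transition state, a bond order of 2.03 for C5-N8 and a bond order of 1.46 for N8-N3.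

Where does that put the saddle point between reactants and product? The transition state is early, and along the path the bonds change in one stage. What motion carries the system across? The saddle point has a single imaginary frequency of 261i cm-1, and C5-N1 makes up 66% of the stretching of the two forming bonds in the imaginary mode.

Now, which partner gives electrons? Compare the two possible orbital pairings: the gap from the HOMO of partner B to the LUMO of partner A at B3LYP-D3(BJ)/def2-SVP, 8.6 eV, is larger than the gap from the HOMO of partner A to the LUMO of partner B at B3LYP-D3(BJ)/def2-SVP, 5.6 eV. Then look at where the charge goes: partner A has given up 0.07 e of charge at the transition state, and partner B has taken up 0.07 e of charge at the transition state.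

Energies come next, and you need their convention: what follows is free energy (harmonic, 1 M) at ωB97M-V/def2-TZVP on geometries from B3LYP-D3(BJ)/def2-SVP in the gas phase, with each barrier counted from the separated molecules, wherever nothing else is named. What does the bending cost? In the calculation, the electronic distortion energy of partner B at B3LYP-D3(BJ)/def2-SVP in the gas phase, 3.5 kcal/mol, is smaller than that of partner A, 12.4 kcal/mol. Once bent, the two partners meet with an electronic interaction energy of -14.7 kcal/mol between the two distorted partners at the transition state at B3LYP-D3(BJ)/def2-SVP in the gas phase.

So how high is the barrier? The calculation gives a 16.7 kcal/mol barrier above the separated molecules, in free energy (harmonic, 1 M) at ωB97M-V/def2-TZVP//B3LYP-D3(BJ)/def2-SVP in the gas phase. And where does the step end? It ends at a -74.5 kcal/mol reaction energy between the separate, relaxed molecules of the two sides, in free energy (harmonic, 1 M) at ωB97M-V/def2-TZVP//B3LYP-D3(BJ)/def2-SVP in the gas phase.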